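The forecaster's opening thought concerned one group in the drawing, the nitrophenyl ring on the triple bond. The step as drawn is `C=C[N:4]=[N+:2]=[N-:3].O=[N+]([O-])c1cccc([C:8]#[CH:1])c1>>C=C[n:4]1[n:2][n:3][c:8](-c2cccc([N+](=O)[O-])c2)[cH:1]1`. The step drawn here, read from left to right, is a 1,3-dipolar cycloaddition of an azide to an alkyne. Partner A is `C=C[N:4]=[N+:2]=[N-:3]`, which bears N2, N3 and N4, and partner B is `[CH:1]#[C:8]c1cccc([N+](=O)[O-])c1`, which bears C1 and C8.

The azide chain runs N4, N2, N3, and the triple bond runs from C8 to C1. N4 carries the vinyl group, N3 is the open end of the chain, C8 carries the nitrophenyl ring and C1 carries a hydrogen. The nitro group stands meta to the triple bond on that ring. Both molecules are neutral overall, though the azide is drawn with a plus on N2 and a minus on N3. N4-C1 and N3-C8 are the two bonds that form. The drawn product is a five-membered ring of three nitrogens and two carbons, with the vinyl group and the nitrophenyl ring both attached.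

The forecaster reasoned that the nitrophenyl group would lower the empty orbital of the alkyne and make the alkyne the better acceptor. It reasoned, mistakenly, that N3 should be the nitrogen with the larger coefficient in the filled orbital of the azide, when that is in fact the substituted nitrogen, N4. From that mistaken premise one would expect N3-C8 to be the shorter and more developed bond at the transition state. N4-C1 was expected to be the longer of the two. The forecaster argued that the vinyl group should make pyramidalising N4 slightly costlier, which would also stretch that distance. The forecaster judged that the azide would have to bend and the alkyne would have to distort on the way up. It reasoned that the electron-poor aryl alkyne should have a somewhat easier climb than an unactivated alkyne. The forecaster concluded that the overall reaction should release energy and that the transition state should therefore come early.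

What does the optimised structure look like at the two new bonds? The transition state in the calculation has an N4-C1 distance of 2.16 Å at the transition state. The forecast of 2.25 Å for N4-C1 proved 0.09 Å too long, which counts as a hit. The bond at the other end of the azide comes in with an N3-C8 distance of 2.23 Å. The forecast of 2.15 Å for N3-C8 proved 0.08 Å too short, which counts as a hit. N3-C8 at the transition state, 2.23 Å, is longer than N4-C1, 2.16 Å. The forecast that N3-C8 would be the shorter of the two does not hold. In the finished ring the same two bonds stand at an N4-C1 distance of 1.36 Å at the product end of the path and an N3-C8 distance of 1.37 Å.

How far have these bonds come at the transition state? The bond orders are of Wiberg's kind, in the IAO basis and the charges are IAO charges, at B3LYP-D3(BJ)/def2-SVP. The two new links show an N4-C1 bond order of 0.28 at the transition state and an N3-C8 bond order of 0.27. Inside the partners, the azide and alkyne links stand at an N2-N3 bond order of 2.14 and a C1-C8 bond order of 2.49. N4-C1 has made 23% of its change in bond order, and N3-C8 has made 21% of its change in bond order. The two forming bonds have made 22% of their change in bond order on average. N4-C1 and N3-C8 are about equally far along at the transition state, and along the path N4-C1 and N3-C8 change together. The path has a single stage. The blind forecast that the transition state would be early holds: the transition state is early.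

What remains is the energy of the step. Energies are given in free energy (harmonic, 1 M) at ωB97X-D/def2-TZVP//B3LYP-D3(BJ)/def2-SVP in the gas phase and a barrier is counted from the complex of the two partners, unless something else is named. The whole step comes out at a -60.6 kcal/mol reaction energy at ωB97X-D/def2-TZVP//B3LYP-D3(BJ)/def2-SVP in the gas phase, in free energy (harmonic, 1 M), between the minima at the two ends of the path. The frontier orbitals come next, with the HOMO of partner A at -6.6 eV at B3LYP-D3(BJ)/def2-SVP and the LUMO of partner B at -2.7 eV at B3LYP-D3(BJ)/def2-SVP. The reverse pairing has the HOMO of partner B at -7.2 eV at B3LYP-D3(BJ)/def2-SVP and the LUMO of partner A at -1.1 eV at B3LYP-D3(BJ)/def2-SVP. The gap from the HOMO of partner A to the LUMO of partner B at B3LYP-D3(BJ)/def2-SVP, 4.0 eV, is smaller than the gap from the HOMO of partner B to the LUMO of partner A at B3LYP-D3(BJ)/def2-SVP, 6.1 eV.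

Getting the two molecules into shape for the transition state has its price. The electronic distortion energy of partner A at B3LYP-D3(BJ)/def2-SVP in the gas phase, 17.5 kcal/mol, is larger than that of partner B, 9.0 kcal/mol. Against this cost stands an electronic interaction energy of -11.8 kcal/mol between the two distorted partners at the transition state at B3LYP-D3(BJ)/def2-SVP in the gas phase. The 17.5 kcal/mol of electronic energy to distort partner A, the 9.0 kcal/mol of electronic energy to distort partner B and the electronic interaction energy of -11.8 kcal/mol between them add up to the barrier of 14.7 kcal/mol in electronic energy above the separated molecules at B3LYP-D3(BJ)/def2-SVP in the gas phase. Last comes the climb from the complex: a barrier of 28.4 kcal/mol at ωB97X-D/def2-TZVP//B3LYP-D3(BJ)/def2-SVP in the gas phase, in free energy (harmonic, 1 M), above the complex of the two partners. The blind forecast of 25.0 kcal/mol for the barrier in free energy (harmonic, 1 M) above the complex of the two partners at ωB97X-D/def2-TZVP//B3LYP-D3(BJ)/def2-SVP in the gas phase proved 3.4 kcal/mol too low.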